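`C/[N:9]=[N+:7](\C)[N-:6]c1ccccc1.FC(F)(F)[C:4]#[CH:1]>>C[N:9]1[N:7](C)[N:6](c2ccccc2)[C:4](C(F)(F)F)=[CH:1]1`

`C/[N:9]=[N+:7](\C)[N-:6]c1ccccc1.CO[C:4]#[CH:1]>>CO[C:4]1=[CH:1][N:9](C)[N:7](C)[N:6]1c1ccccc1`

The pair shown is made of two reactions of a single class: from left to right as drawn, a 1,3-dipolar cycloaddition of an azimine to an alkyne each time.

Single change between the two drawings: the trifluoromethyl member has a trifluoromethyl group on C4 where the methoxy member has a methoxy group. Left-hand side, each time, two molecules. One is the azimine, an open chain of three nitrogens: N9 carries a methyl group and is double-bonded to N7, N7 carries a methyl group and a formal positive charge, and N6 carries a phenyl group and a formal negative charge. The other is a terminal alkyne: C1 is the end carbon, bearing hydrogen, and C4 is the carbon bearing the varied group, with a triple bond between them. Right-hand side, each time, one molecule: a five-membered ring running N9, N7, N6, C4, C1 and back to N9. Two new bonds stand there that the left-hand side lacks: N9-C1 forms and N6-C4 forms. No bond breaks as drawn. N9-N7 drops to a single bond, C1-C4 drops to a double bond, and the formal charges on N7 and N6 are gone. Position of the varied group: on the left it stands directly on C4, an alkyne carbon; on the right it stands directly on C4 again, now a ring carbon bonded to N6 and C1. That puts it on an atom whose bonds change. Its attached atom is the oxygen in the methoxy member and the carbon bearing three fluorines in the trifluoromethyl member.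

Lower means more negative or less positive, and a lower member is named only where the two differ by more than 1.0 kcal/mol; the same structures, those optimised at B3LYP-D3(BJ)/def2-SVP, are used at both levels; one definition serves both members: right-hand side less left-hand side, taken between the separate, relaxed molecules of the two sides; the four reaction energies are electronic energies, computed for the gas phase.

At B3LYP-D3(BJ)/def2-SVP the trifluoromethyl member shows a reaction energy of -70.8 kcal/mol, the methoxy member one of -73.6 kcal/mol: a difference of 2.8 kcal/mol, and the methoxy member lies lower.

The reaction energies at B3LYP-D3(BJ)/def2-TZVP are -59.8 kcal/mol (the trifluoromethyl member) and -63.4 kcal/mol (the methoxy member); the difference comes to 3.6 kcal/mol, and the lower value belongs to the methoxy member.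

The difference, the methoxy member's reaction energy less the trifluoromethyl member's, is itself a reaction energy: that of a formal exchange, the methoxy member's reaction run forwards and the trifluoromethyl member's run backwards.

On going from B3LYP-D3(BJ)/def2-SVP to B3LYP-D3(BJ)/def2-TZVP the reaction energy of the trifluoromethyl member shifts by +11.0 kcal/mol, the one of the methoxy member by +10.2 kcal/mol; the difference reads -2.8 kcal/mol at B3LYP-D3(BJ)/def2-SVP and -3.6 kcal/mol at B3LYP-D3(BJ)/def2-TZVP and so changes by 0.8 kcal/mol.

For 570 pairs from 377 reactions of the class, the median shift of a reaction energy is 9.5 kcal/mol in size, the median change of a difference 1.1 kcal/mol; eight in ten differences change by 1.8 kcal/mol or less; for the 447 pairs that can be ranked at B3LYP-D3(BJ)/def2-SVP, the ranking at B3LYP-D3(BJ)/def2-TZVP is the same in 411, reversed in none and too close to call in 36; this pair was itself counted.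

For one more pair from the class, the difference at B3LYP-D3(BJ)/def2-SVP serves as the estimate at B3LYP-D3(BJ)/def2-TZVP, to within 1.8 kcal/mol eight times out of ten; in 411 of the 447 ranked pairs the lower member stays the same; one reaction energy alone shifts by 9.5 kcal/mol in the median, at least double the 1.1 kcal/mol of a difference; the 1.8 kcal/mol reflects how the differences scatter, not how accurate either level is.

The rule, applied to this pair, misses by 0.8 kcal/mol, within the 1.8 kcal/mol allowed; the methoxy member stays the lower member, at B3LYP-D3(BJ)/def2-SVP and at B3LYP-D3(BJ)/def2-TZVP.

How often such an estimate holds was counted on some computed cases of the class; for further cases it may hold less often.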